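Let us start from what stands on the board, `CC(=O)OC[C:9]([C:1](C)(C)[B:3](C)C)=[O:6]>>CC(=O)OC[C:9](=[C:1](C)C)[O:6][B:3](C)C`. C1 carries two methyl groups and the dimethylboryl group through B3. Next to it stands C9, the carbonyl carbon, double-bonded to O6 and bearing a methylene group that links to an acetate ester. B3 itself holds two methyl groups besides C1. On the right of the arrow we find B3 on O6 and a double bond between C9 and C1. So we draw B3-O6 as it forms and B3-C1 as it breaks, while C1-C9 rises to a double bond and C9-O6 drops to a single bond. The step drawn here, read from left to right, is a 1,3-shift of boron from carbon to oxygen in an alpha-boryl ketone.

What might we say from the structures alone? The forecaster reasoned that boron was a strong Lewis acid and that the carbonyl oxygen lay close by. The forecaster concluded that B3-O6 would change before B3-C1. The forecaster pictured B3 bridged between C1 and O6 in the transition state. Energy release should pull that transition state toward the reactant side, and the bridged geometry should hold it back, so the forecaster judged that it would stand near the middle. The forecaster expected a single smooth stage with no plateau along the way. The forecaster guessed a height for the barrier as well.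

Now we walk the path from the reactant end. What follows is electronic energy at B3LYP-D3(BJ)/def2-SVP in the gas phase, with each barrier counted from the minimum at the reactant end of the path, wherever nothing else is named. Charges are IAO charges and bond orders are Wiberg bond orders in the IAO basis. For B3 with its partners O6 and C1, once 25% of the stretch of the path in which the bonds change lies behind, the electronic energy at B3LYP-D3(BJ)/def2-SVP in the gas phase has come to 8.6 kcal/mol above the minimum at the reactant end of the path; B3-O6 measures 1.85 Å (bond order 0.42), B3-C1 measures 1.70 Å (0.78).

The next matter for us is the top of the climb. Where does the transition state lie? 42% of the stretch of the path in which the bonds change lies before the transition state. The blind forecast that the transition state would be central holds: judged by how far the bond changes have come at the transition state, 53% on average (under 40% early, over 60% late), the transition state is central; the per cent of the stretch says where it lies on the way, which is another measure.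

How high is that climb? The calculation gives an 11.2 kcal/mol barrier above the minimum at the reactant end of the path, in electronic energy at ωB97M-V/def2-TZVP//B3LYP-D3(BJ)/def2-SVP in the gas phase. Beside it stands an 11.9 kcal/mol barrier above the minimum at the reactant end of the path, in electronic energy at B3LYP-D3(BJ)/def2-SVP in the gas phase. The blind forecast of 17.0 kcal/mol for the barrier in electronic energy above the minimum at the reactant end of the path at B3LYP-D3(BJ)/def2-SVP in the gas phase proved 5.1 kcal/mol too high.

Do B3-O6 and B3-C1 change together or one after the other? B3-O6 is half changed at 35% of the stretch of the path in which the bonds change, and B3-C1 is half changed at 44% of that stretch. The blind forecast that B3-O6 would change before B3-C1 along the path has the numbers leaning its way: they put B3-O6 ahead, though not by enough on every measure for a firm call.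

For the same two bonds at the next point we mark on the board, once 50% of the stretch of the path in which the bonds change lies behind, the electronic energy at B3LYP-D3(BJ)/def2-SVP in the gas phase has come to 10.7 kcal/mol above the minimum at the reactant end of the path; B3-O6 measures 1.51 Å (bond order 0.79), B3-C1 measures 2.12 Å (0.33). From the point at 50% of that stretch the energy has 35.7 kcal/mol yet to fall to the minimum at the product end of the path. The step comes with a -25.0 kcal/mol reaction energy between the minima at the two ends of the path, in electronic energy at B3LYP-D3(BJ)/def2-SVP in the gas phase. The blind forecast that the path would run in one stage holds: the path runs in one stage.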